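What has to happen to the bonds in `CC(C)(C)[C@@H:8](C)[C:9](=O)[CH:2]=[N+:6]=[N-:7]>>CC(C)(C)[C@@H:8](C)[CH:2]=[C:9]=O.[N:6]#[N:7]`, and how high is the barrier for it?

One bond has to be made and two have to be broken: C8-C2 forms, C8-C9 breaks and C2-N6 breaks. Two further bonds change their drawn order. C9-C2 is single on the left and rises to a double bond, and N6-N7 is double on the left and rises to a triple bond.

Let us take the atoms one at a time, counting what each holds on both sides. C8 carries a hydrogen, a methyl group and a tert-butyl group, and its fourth bond goes to C9 in `C[C@@H:8]([C:9](=O)[CH:2]=[N+:6]=[N-:7])C(C)(C)C`. In `C[C@@H:8]([CH:2]=[C:9]=O)C(C)(C)C` the same three groups are still there, and the fourth bond goes to C2. So the substituted carbon has moved from one carbon to its neighbour. The stereocentre at C8 is drawn with the same handedness on both sides, C2 standing in the place of C9.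

C9 starts with its doubly bonded oxygen, C8 and C2. It keeps the oxygen, gives up C8 and ends doubly bonded to C2: this is the central carbon of the ketene. C2 starts with its hydrogen, C9 and N6. It keeps the hydrogen, gives up N6, takes on C8 and ends doubly bonded to C9. N6 and N7 start as the diazo group, with a formal plus on N6 and a formal minus on N7. They leave as `N#N`, a separate molecule with no formal charge, and the ketene carries none either. One molecule has become two, and all five changes belong to this one step.

How high is the barrier for all of that?

Each number in a solvent rests on single points at the gas-phase geometries, in electronic energy at B3LYP-D3(BJ)/def2-SVP, and is set against the gas phase; the barrier is counted from the minimum at the reactant end of the path; up to 0.5 kcal/mol counts as about the same. For this rearrangement the calculation gives a barrier of 42.9 kcal/mol in the gas phase. For acetonitrile, the conductor-like model lowers the barrier by 0.6 kcal/mol; SMD lowers it by 0.1 kcal/mol: the second counts as about the same as in the gas phase. For toluene, the conductor-like model lowers the barrier by 0.4 kcal/mol; SMD raises it by 0.6 kcal/mol: the first counts as about the same as in the gas phase. In the conductor-like model the barrier comes out about the same in acetonitrile and in toluene: 0.2 kcal/mol apart. The charges are IAO charges. The labelled atoms are C8, C9 and C2 of the carbon skeleton and N6 and N7 of the diazo group, and at them C8-C2 forms, C8-C9 and C2-N6 break, C9-C2 rises to a double bond and N6-N7 rises to a triple bond. Signs aside, the labelled atoms bear 0.35 e less charge at the transition state than at the reactant end of the path. In every 100 steps computed alike whose labelled atoms bear over 0.10 e less charge, signs aside, at the transition state, acetonitrile in the conductor-like model lowers the barrier in 31, raises it in 33 and leaves it about the same in 36: this step belongs to the 31 with the lower barrier; in SMD acetonitrile leaves this step's barrier about the same. With the geometries unchanged, a better level, ωB97M-V/def2-TZVP, gives this step a gas-phase barrier of 33.0 kcal/mol.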